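The groups on the two reacting carbons can be read straight from `C[C@H:2]([OH:7])[C:9](=O)[O:6]O>>C[C@@H:2]([O:6]O)[C:9](=O)[OH:7]`. On the left, C2 is a stereocentre that carries a methyl group, a hydrogen and the hydroxyl oxygen O7. Its neighbour C9 is a carbonyl carbon, and the other substituent on C9 is O6, the inner oxygen of a peroxy group that ends in a hydroxyl. On the right, C2 carries the peroxy group through O6, and C9 is the carbon of a carboxylic acid group with O7 as its hydroxyl.

Which bonds have to change? C2-O7 breaks and C9-O6 breaks, while C2-O6 forms and C9-O7 forms. The two oxygens trade carbons, and the reacting atoms C2, O7, C9 and O6 form a ring of four atoms at the transition state.

What should such a step cost, and which side should move further? The forecaster reasoned that the substituents would do nothing to ease it. It reasoned that the barrier should stem from two carbon-oxygen single bonds rupturing in a small ring with no outside acid or base to shuttle protons. The forecaster expected the acyl side to be further along. It thought the carbonyl pi bond should absorb the electrons arriving with O7, and that oxygen lone pairs should assist the loss of O6. The departure of O7 from the saturated carbon C2 was expected to cost more. The forecaster guessed that the two breaking bonds would reach similar distances, with C2-O7 the longer one.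

How long are the four bonds at the saddle point? The optimised structure has C2-O6 at 1.93 Å and C9-O7 at 2.01 Å and C2-O7 at 1.82 Å and C9-O6 at 2.17 Å at the transition state. The two breaking bonds start from a C2-O7 distance of 1.40 Å at the reactant end of the path and a C9-O6 distance of 1.34 Å. On the side of the stereocentre, the blind forecast of 2.05 Å for C2-O7 at the transition state came out 0.23 Å too long. The forecast of 1.95 Å for C9-O6 came out 0.22 Å too short.

How far has each bond come there? Charges are IAO charges and bond orders are Wiberg bond orders in the IAO basis, at B3LYP-D3(BJ)/def2-SVP. For the breaking pair, the bond order of C2-O7 at the transition state, 0.47, is larger than that of C9-O6, 0.15. C9-O6 has covered 89% of the way to its product bond order at the transition state, and C2-O7 has covered 53% of the way to its product bond order. The blind forecast that C9-O6 would be further along than C2-O7 at the transition state holds: C9-O6 is further along than C2-O7 at the transition state. As for the sequence of this pair, along the path C2-O7 lags behind C9-O6. On the forming side, C2-O6 has covered 37% of the way to its product bond order at the transition state, and C9-O7 has covered 21% of the way to its product bond order.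

Where does the saddle point lie between reactant and product? On average the four forming and breaking bonds stand at 50% of their change in bond order, and the saddle point is central. The path runs in two stages through a single transition state, with no minimum between them.

How high is the climb, and where does the step end? What follows is electronic energy at ωB97M-V/def2-TZVP on geometries from B3LYP-D3(BJ)/def2-SVP in the gas phase wherever nothing else is named, with each barrier counted from the minimum at the reactant end of the path. The calculation places the saddle point at a barrier of 98.9 kcal/mol in electronic energy above the minimum at the reactant end of the path at ωB97M-V/def2-TZVP//B3LYP-D3(BJ)/def2-SVP in the gas phase. The blind forecast of 55.0 kcal/mol for the barrier in electronic energy above the minimum at the reactant end of the path at ωB97M-V/def2-TZVP//B3LYP-D3(BJ)/def2-SVP in the gas phase came out 43.9 kcal/mol too low. The step closes with a -4.0 kcal/mol reaction energy in electronic energy between the minima at the two ends of the path at ωB97M-V/def2-TZVP//B3LYP-D3(BJ)/def2-SVP in the gas phase.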